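Read the groups on the reacting atoms straight off the drawing: `C[C:8](=[O:9])[SiH2:3]c1ccccc1F>>C[C:8][O:9][SiH2:3]c1ccccc1F`. As drawn, from left to right, this step is a 1,2-shift of silicon from carbon to oxygen in an acylsilane. On the left, C8 is a carbonyl carbon with three neighbours: a methyl group, O9 through a double bond, and Si3. The silicon carries two hydrogens and a benzene ring, and that ring has a fluorine on the carbon next to the one bonded to Si3. O9 has C8 as its single neighbour. On the right, the same atoms are connected differently: the methyl group sits on C8, C8 on O9, and O9 on Si3. The Si3-O9 bond is new on this side. The Si3-C8 bond is gone, and the silicon passes from C8 to O9 with its two hydrogens and its fluorinated ring. The C8-O9 bond drops to a single bond. C8 is drawn with two bonds and no hydrogen. The product is a carbene, a siloxycarbene, and the two neighbours of its carbene carbon are the methyl group and O9. O9 links two atoms on this side, with the carbene carbon on one hand and the silicon on the other. By reaction energy is meant the difference between the reactant and the product, each at its lowest located minimum; the two levels differ in how the energy is computed, not in the structures: the geometries are those of B3LYP-D3(BJ)/def2-SVP; electronic energies in the gas phase are used throughout. This step's reaction energy reads 33.1 kcal/mol at B3LYP/def2-SVP and 34.3 kcal/mol at B3LYP-D3(BJ)/def2-SVP: a shift of +1.2 kcal/mol. For this class (105 counted steps), the shift has its median at +1.8 kcal/mol; +0.9 kcal/mol to +2.8 kcal/mol holds eight of ten; this step is among those counted and lies inside that span. With a further step of this class in hand, its reaction energy at B3LYP/def2-SVP plus 1.8 kcal/mol stands for the one at B3LYP-D3(BJ)/def2-SVP, with a margin of 1.0 kcal/mol, as far as that span reaches from the median; such a margin covers the move from one level to the other and says nothing of the error left at the second. This step by the rule: 33.1 kcal/mol plus 1.8 kcal/mol comes to 34.9 kcal/mol; the calculation at B3LYP-D3(BJ)/def2-SVP has 34.3 kcal/mol; the two values lie 0.6 kcal/mol apart, inside the margin.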